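`CCC(=O)[C:4]1=[CH:3][O:9][C:7]1(C)C>>CCC(=O)[C:4]([CH:3]=[O:9])=[C:7](C)C` and `C[C:7]1(C)[O:9][CH:3]=[C:4]1F>>C[C:7](C)=[C:4](F)[CH:3]=[O:9]`.

The two reactions shown share their class: either one, taken from left to right as drawn, is a four-electron ring opening of a 2H-oxete.

One group differs between the two reactions: C4 bears a propanoyl group in the propanoyl member and a fluorine atom in the fluoro member. On the left-hand side of each reaction stands a four-membered ring with one oxygen atom in it. Its atoms run C3, C4, C7, O9 and close on C3, with a double bond between C3 and C4 and two methyl groups on C7. On the right-hand side stands an open chain, in which C3 is a carbonyl carbon bearing O9. In both members O9-C7 breaks, and the ring is gone with it. O9-C3 rises to a double bond, C4-C7 rises to a double bond, and C3-C4 drops to a single bond. No pair of atoms is bonded on the right-hand side that is unbonded on the left-hand side. The changed group sits directly on C4 on both sides, bonded in the propanoyl member through its carbonyl carbon. C4 is an atom whose bonds change: it is one end of C3-C4 and of C4-C7, and it is next to C7, an end of the bond that breaks.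

The structures of reactants and products were optimised once, at B3LYP-D3(BJ)/def2-SVP, and both levels use them; reaction energies are ranked with their signs, the more negative being the lower, and not ranked at 1.0 kcal/mol or less apart; neither the kind of energy nor the medium changes: each number is an electronic reaction energy in the gas phase; either member's reaction energy is a difference between the reactant and the product, each at its lowest located minimum: right-hand side less left-hand side. At M06-2X/def2-TZVP, -13.4 kcal/mol is computed as the reaction energy of the propanoyl member, -27.6 kcal/mol as that of the fluoro member; the difference comes to 14.2 kcal/mol, and the lower value belongs to the fluoro member. At ωB97M-V/def2-TZVP the propanoyl member shows a reaction energy of -12.9 kcal/mol, the fluoro member one of -27.4 kcal/mol, so that the fluoro member lies 14.5 kcal/mol lower. The difference, the fluoro member's reaction energy less the propanoyl member's, is what a formal exchange would cost or give: the fluoro member's reaction forwards together with the propanoyl member's backwards. On going from M06-2X/def2-TZVP to ωB97M-V/def2-TZVP the reaction energy of the propanoyl member shifts by +0.5 kcal/mol, the one of the fluoro member by +0.2 kcal/mol; that takes the difference from -14.2 kcal/mol to -14.5 kcal/mol: a change of 0.3 kcal/mol. For this class the count runs over 368 pairs, which draw on 264 reactions: the median shift of a reaction energy is 0.3 kcal/mol in size, the median change of a difference 0.4 kcal/mol; eight in ten differences change by 0.8 kcal/mol or less; ranking is possible at M06-2X/def2-TZVP for 296 pairs: at ωB97M-V/def2-TZVP the ranking comes out the same in 280, opposite in none, too close to call in 16; this pair is part of that count. For a pair of the class that was not counted, take the difference as it stands at M06-2X/def2-TZVP and use that value at ωB97M-V/def2-TZVP: eight pairs out of ten stay within 0.8 kcal/mol; the lower member stays the lower in 280 of 296 pairs that can be ranked; for a single reaction energy the median shift, 0.3 kcal/mol, is not above the 0.4 kcal/mol by which a difference changes; whether either level is right in itself, these counts do not say. For this pair the rule is off by 0.3 kcal/mol, a miss within the 0.8 kcal/mol that covers eight pairs in ten; and the fluoro member keeps the lower reaction energy from M06-2X/def2-TZVP to ωB97M-V/def2-TZVP.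

How often such an estimate holds was counted on some computed cases of the class; for further cases it may hold less often.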